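`CC[C:9]1=[CH:5][C@@H:1](C)[N:6]=[N:2][CH2:7]1`

Two bonds break here, C1-N6 and C7-N2, and no bond forms between atoms that were apart. The rest is bond order: C1-C5 rises to a double bond, C9-C7 rises to a double bond, N2-N6 rises to a triple bond, and C5-C9 drops to a single bond. The whole change on one line: `CC[C:9]1=[CH:5][C@@H:1](C)[N:6]=[N:2][CH2:7]1>>CC[C:9](/[CH:5]=[CH:1]/C)=[CH2:7].[N:6]#[N:2]`.

Now the reactant, `CCC1=C[C@@H](C)N=NC1`, with labels `CC[C:9]1=[CH:5][C@@H:1](C)[N:6]=[N:2][CH2:7]1`. It is a six-membered ring of four carbons and two nitrogens; going round, the ring atoms are C9, C5, C1, N6, N2, C7. As drawn, the ring holds two double bonds, one between the two nitrogens and one between C9 and C5. N6 is attached to C1, and N2 is attached to C7.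

Next, the groups. C1 carries a methyl group and one hydrogen, and it is the ring's stereocentre. C7 is a ring methylene with two hydrogens and no substituent. C5 carries one hydrogen. C9 carries the ethyl group and is bonded to both C5 and C7.

The products are dinitrogen, `N#N`, which holds both ring nitrogens, and the open-chain diene `C=C(/C=C/C)CC`, with labels `CC[C:9](/[CH:5]=[CH:1]/C)=[CH2:7]`. In the diene, C7 is a terminal methylene attached to C9. C9 carries the ethyl group and is also bonded to C5. C5 and C1 make up the second alkene unit, drawn in the (E) form, and C1 now has a methyl group and one hydrogen on an alkene carbon, so the stereocentre of the ring is gone. Both groups stay where they were: ethyl on C9, methyl on C1, in reactant and product alike.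

For this reaction's class there is a card, counted over 36 reactions that we computed ourselves; as drawn, each is a retro-Diels-Alder loss of dinitrogen from a 3,6-dihydropyridazine to a diene, and each has a path that joins its two ends; all of them are computed here along the path that forms the new stereogenic double bond in the (E) form, start from a 3,6-dihydropyridazine with groups beside nitrogen and on the double bond, and vary in the group on a double-bond carbon of 3,6-dihydropyridazine, with a fixed methyl group on the saturated ring carbon on the far side of the double bond. Energies are electronic energies at ωB97M-V/def2-TZVP//B3LYP-D3(BJ)/def2-SVP in the gas phase; a barrier counts from the minimum at the reactant end of the path. The card's barriers have a median of 12.3 kcal/mol; eight of ten lie between 11.6 kcal/mol and 12.9 kcal/mol. How far such an estimate carries, the members show: left out in turn and given the median of the others, they are missed by 0.5 kcal/mol on the mean; for 97% of them the estimate lies within two kcal/mol. The card's estimate for this reaction, made without it, comes to 12.3 kcal/mol. Calculated, the barrier is 13.0 kcal/mol. Among the card's barriers this one lies at the upper edge of the span that holds eight of ten. The estimate is 0.7 kcal/mol too low; this miss is about as large as the card's mean error, 0.5 kcal/mol. At the saddle point, C1-N6 measures 1.84 Å to 1.90 Å in eight of ten of the card's reactions, 1.88 Å by the card's estimate and 1.86 Å in the calculation; C7-N2 measures 1.74 Å to 1.81 Å in eight of ten of the card's reactions, 1.77 Å by the card's estimate and 1.81 Å in the calculation. As judged by how far its bonds have changed, the saddle point is early.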